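What has to be made and what has to be broken here, bond by bond? Look at `CC(=O)[CH:9]=[N+:1]=[N-:7].CC(C)C[C:2]#[CH:5]>>CC(=O)[C@@H:9]1[N:1]=[N:7][CH:5]=[C:2]1CC(C)C`. Two bonds form there, C9-C2 and N7-C5. Nothing on the drawing comes apart entirely: C9-N1 drops to a single bond, and C2-C5 drops to a double bond. Now follow the atoms round with your finger: C9, N1, N7, C5, C2, and back to C9. That is a ring of five atoms, and you can find it in the drawn product `CC(=O)[C@@H:9]1[N:1]=[N:7][CH:5]=[C:2]1CC(C)C`. In that product C9 is a saturated ring carbon bearing the acetyl group, N1 and N7 are joined by a double bond, and C5 and C2 are joined by another.

All four members share this scheme. Every one of them starts from `CC(=O)[CH:9]=[N+:1]=[N-:7]`, in which C9 carries the acetyl group and a hydrogen, and in which C9, N1 and N7 make up a chain of three atoms. Write out a second member and you will see the same labels on the same reacting atoms: `CC(=O)[CH:9]=[N+:1]=[N-:7].c1coc([C:2]#[CH:5])n1>>CC(=O)[C@H:9]1[N:1]=[N:7][CH:5]=[C:2]1c1ncco1`.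

So what changes from member to member? Only the alkyne partner. The isobutyl member takes `C#CCC(C)C`, the dimethoxymethyl member takes `C#CC(OC)OC`, the oxazol-2-yl member takes `C#Cc1ncco1`, and the difluoromethyl member takes `C#CC(F)F`.

Where does the varied group sit? Directly on C2, the alkyne carbon that bonds to C9. C5, at the other end of the triple bond, carries a hydrogen in every member.

How can you sort the groups? Go by the atom bonded to C2. In three members that atom is a saturated carbon outside any ring. In the oxazol-2-yl member it is a ring carbon lying between the ring oxygen and the ring nitrogen. Among the three, the isobutyl member has a methylene there, the dimethoxymethyl member a carbon with two oxygen atoms, and the difluoromethyl member a carbon with two fluorine atoms. So three of the four have two heteroatoms on the atom bonded to C2, and the isobutyl member has none there.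

That gives you two questions to carry forward. How high is the barrier for each member? And which other quantity changes from one member to the next alongside it? We will take those quantities one at a time.

Energies are given in electronic energy at ωB97M-V/def2-TZVP//B3LYP-D3(BJ)/def2-SVP in the gas phase and a barrier is counted from the separated molecules, unless something else is named.

How high, then? The calculation places the four members in rising order of the barrier in electronic energy above the separated molecules at ωB97M-V/def2-TZVP//B3LYP-D3(BJ)/def2-SVP in the gas phase: the difluoromethyl member, 15.4 kcal/mol, and the dimethoxymethyl member, 15.4 kcal/mol, about the same; the oxazol-2-yl member, 16.6 kcal/mol; the isobutyl member, 18.7 kcal/mol. Across the series that comes to a range of 3.3 kcal/mol between the lowest and the highest value of the barrier in electronic energy above the separated molecules at ωB97M-V/def2-TZVP//B3LYP-D3(BJ)/def2-SVP in the gas phase in the series. Beside it stands a range of 3.8 kcal/mol between the lowest and the highest value of the barrier in electronic energy above the separated molecules at B3LYP-D3(BJ)/def2-SVP in the gas phase in the series.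

Take the energy of the whole reaction now, from the separate partners to the ring. The computed values line up in rising order of the reaction energy in electronic energy between the separate, relaxed molecules of the two sides at ωB97M-V/def2-TZVP//B3LYP-D3(BJ)/def2-SVP in the gas phase: the difluoromethyl member, -53.4 kcal/mol, and the oxazol-2-yl member, -53.2 kcal/mol, about the same; the dimethoxymethyl member, -51.8 kcal/mol; the isobutyl member, -49.6 kcal/mol.

Next, step inside the transition state, and here you need a word on terms: by bond order is meant the Wiberg bond order in the IAO basis, by charge the IAO charge, at B3LYP-D3(BJ)/def2-SVP. Where on the path does this point lie? The transition state is early in all four members.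

What about the distances between the atoms that are joining? For the new bond at the group's own carbon, the optimised structures line up in rising order of the length of C9-C2 at the transition state: the difluoromethyl member, 2.22 Å, and the dimethoxymethyl member, 2.23 Å, and the oxazol-2-yl member, 2.23 Å, about the same; the isobutyl member, 2.28 Å. And at the hydrogen-bearing end of the alkyne? There the structures line up in rising order of the length of N7-C5 at the transition state: the isobutyl member, 2.17 Å; the dimethoxymethyl member, 2.21 Å, and the oxazol-2-yl member, 2.22 Å, and the difluoromethyl member, 2.24 Å, about the same. What does that come to for the isobutyl member, the one group with no heteroatom? C9-C2 and N7-C5 are about equally far along at the transition state of the isobutyl member.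

One more quantity remains, and that is charge. The atom that carries the group is C2. The four members stand in rising order of the charge on C2 at the transition state: the difluoromethyl member, -0.09 e, and the oxazol-2-yl member, -0.08 e, and the dimethoxymethyl member, -0.07 e, about the same; the isobutyl member, -0.03 e. Its partner in the triple bond is C5. At that atom the calculation has a charge of -0.25 e on C5 at the transition state of the isobutyl member and a charge of -0.23 e on C5 at the transition state of the dimethoxymethyl member. Beside these stand a charge of -0.21 e on C5 at the transition state of the oxazol-2-yl member and a charge of -0.20 e on C5 at the transition state of the difluoromethyl member.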